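`C=[CH:2][NH:3][C:6](=O)[NH2:4]`

Which of N4-C2, N3-C2 and C6-N4 have to be made and which broken in `C=[CH:2][NH:3][C:6](=O)[NH2:4]>>O=[C:6]=[NH:3].C=[CH:2][NH2:4]`? The class of this step gathers steps that start from one molecule, drawn from a public data set and recomputed at one level, in each of which, as here, a carbon-nitrogen bond forms, two carbon-nitrogen bonds break and a carbon-nitrogen single bond becomes a double bond. Membership goes by the changing bonds and by which of them share an atom, not by what else the molecule bears; the largest member has 10 non-hydrogen atoms.

What are you looking at? The reactant is a urea with a vinyl group on one nitrogen. Its carbonyl carbon, C6, bears the oxygen and two nitrogens. One of these is N3, which also carries one hydrogen and the vinyl carbon C2. The other is N4, an amino nitrogen with two hydrogens. C2 bears one hydrogen and is double-bonded to a methylene end. Now follow the chain C2, N3, C6, N4 with your finger: its two ends are the atoms of the new bond. So what changes? N4-C2 forms. N3-C2 breaks and C6-N4 breaks, which gives you two bonds lost for one gained, and N3-C6 rises to a double bond. Where is the ring? At the saddle point the reacting atoms C2, N3, C6 and N4 form a ring of four atoms. And what do you have at the end? Two molecules: isocyanic acid, in which C6 now bears N3 and the oxygen by double bonds, and vinylamine, in which C2 now bears the amino nitrogen N4.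

Measured from the minimum at the reactant end of the path, the two barriers share one level, B3LYP-D3(BJ)/def2-SVP, which also gave geometries and harmonic frequencies; the gas counts as ideal, 1 atm, 298.15 K; in this class one molecule passes through the saddle point. To reach a free energy of activation the electronic barrier is corrected for zero-point energy, for thermal enthalpy and, through minus the temperature times its change, for entropy. This step's barrier: 74.8 kcal/mol in electronic energy, 72.9 kcal/mol in free energy; the correction is -1.9 kcal/mol. -1.9 kcal/mol is the median correction over 156 of the class's steps, and -3.6 kcal/mol to -0.6 kcal/mol holds four in five of them; the step told here lies inside that range. Taking 1.9 kcal/mol off the electronic barrier of each of these steps gave the one in free energy to within 1.7 kcal/mol in at least four cases in five: the margin to keep. Here: 74.8 kcal/mol less 1.9 kcal/mol leaves 72.9 kcal/mol, against 72.9 kcal/mol computed: 0.0 kcal/mol apart, inside the margin.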